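Neighbours of the turning bond come first, and I'll take them molecule by molecule, starting from the drawing each time. Take `CCc1cccc2c1c[cH:5][c:3](-[c:1]1[o:6]cc(C)[c:7]1CBr)[c:4]2O[CH3:2]`, case A: C3-C1 joins a fused pair of six-membered rings to a furan ring. The fused pair carries an ethyl group on its far ring, and the furan ring carries a methyl group and a bromomethyl group. Of the four atoms beside the axis of case A, C5 bears a hydrogen, C4 bears a methoxy group, O6 is bare and C7 bears a methylene carbon. The origin of both energies and geometries is OrbMol v2, which is a neural network potential. Next is `CC[CH2:15][n:14]1c2nc(N3CCN(C)CC3)ccc2[n:13][c:12]1-[c:11]1[cH:8]ccc[c:10]1OC`, case B, where C12-C11 links a benzene ring to an imidazole ring fused with a pyridine ring. A propyl group sits on the imidazole ring, and a methylpiperazine ring hangs off the pyridine ring, well away from the bond. Next to the axis of case B, N14 bears a methylene carbon, N13 is bare, C10 bears a methoxy group and C8 bears a hydrogen. Last is `CCN(CC)c1ccc(C)c2c1c[c:21](F)[c:18](-[c:23]1[c:19](OC)cc(COC)c[c:20]1[O:17]C)[n:22]2`, case C, where C23-C18 links a benzene ring to a quinoline. The quinoline carries a diethylamino group and a methyl group on its carbon-only ring, and the benzene ring carries a methoxymethyl group opposite C23. Around C23-C18 of case C, C20 bears a methoxy group, C19 bears a methoxy group, C21 bears a fluorine and N22 is bare. Each shows a biaryl-type turn through the plane. How do the barriers rank?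

Before any energies, I want to track who meets whom on the way through. At the transition state C4 of case A faces O6 and C5 faces C7. The twist of one ring against the other of case A goes from about 50° in the first minimum to 7° at the transition state and to about 55° in the second minimum. Where C4 of case A passes O6, the nearest approach is H2···O6 at 2.55 Å. Case B goes the same way, with one extra motion in its side chain. Going through the plane brings N14 of case B past C8 and N13 past C10. The angle between the two ring planes of case B reads 1° at the saddle, against about 55° in the first minimum and about 60° in the second minimum. C15-N14 of case B turns as well on the way. At the transition state, where N14 of case B meets C8, H15···H8 is down to 1.83 Å. Now the quinoline. Going through the plane brings C20 of case C past N22 and C19 past C21. At the transition state the angle between the two ring planes of case C comes to 4°; it is about 65° in the first minimum and about 70° in the second minimum. Where C20 of case C passes N22, the nearest approach is O17···N22 at 2.48 Å.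

Now for the energies. Barriers count from the first minimum, in gas-phase electronic energy. The list opens with a barrier of 4.8 kcal/mol for case A. A single starting conformer stands behind each barrier. Then comes a 9.9 kcal/mol barrier for case B, followed by a saddle point 20.9 kcal/mol above the start for case C. From the lowest barrier to the highest the order is case A, case B, case C. Next I check the end points of each path against its start. The end minus the start of case A is 0.5 kcal/mol, too little to call one the lower. The end of case B lies at 0.1 kcal/mol against the start, which counts as level. End minus start of case C comes to 0.1 kcal/mol, and the two count as level. These molecules differ in more than the groups next to the axis. One note on where the numbers come from goes here. The potential was fitted to ωB97M-V/def2-TZVPD. And one note on coverage closes the page. Each molecule has a single located transition state here, and more may exist.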